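`CO[C:3]([O:2][CH2:8][C:4](OC(C)C)=[CH2:5])=[S:9]`

The structures as drawn show which groups stand at the reacting atoms. On C3 sit a methoxy group, the sulfur S9 and the oxygen O2. O2 carries the methylene carbon C8, C8 is joined to C4, C4 bears an isopropoxy group, and C4 is doubly bonded to the methylene carbon C5. The reaction as drawn is `CO[C:3]([O:2][CH2:8][C:4](OC(C)C)=[CH2:5])=[S:9]>>CO[C:3](=[O:2])[S:9][CH2:5][C:4](OC(C)C)=[CH2:8]`. As drawn, from left to right, this step is a concerted [3,3] rearrangement of an O-allylic thiono compound to the S-allylic thiolo compound.

S9-C5 forms and O2-C8 breaks in the same step. C3-O2 rises to a double bond and S9-C3 drops to a single bond, while C8-C4 rises to a double bond and C4-C5 drops to a single bond. The isopropoxy group stays on C4 and the methoxy group stays on C3. At the saddle point the reacting atoms S9, C3, O2, C8, C4 and C5 form a ring of six atoms, in the shape of a chair.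

How high does this saddle point stand? Is that height one number or several, once the kind of energy and the level of theory are allowed to vary? And where does the product lie relative to the reactant?

A convention comes before any value: read every energy as electronic energy at ωB97M-V/def2-TZVP on geometries from B3LYP-D3(BJ)/def2-SVP in the gas phase unless the sentence names something else, and every barrier as measured from the reactant at its lowest located minimum. In the calculation, the step has a 37.0 kcal/mol barrier above the reactant at its lowest located minimum, in electronic energy at ωB97M-V/def2-TZVP//B3LYP-D3(BJ)/def2-SVP in the gas phase.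

The kind of energy is the first setting to vary. Zero-point energy comes in next, and the step has a 35.2 kcal/mol barrier above the reactant at its lowest located minimum, in electronic energy with zero-point energy at ωB97M-V/def2-TZVP//B3LYP-D3(BJ)/def2-SVP in the gas phase. At B3LYP-D3(BJ)/def2-SVP in the gas phase, electronic energy with zero-point energy in place of electronic energy lowers the barrier, counted from the reactant at its lowest located minimum, by 1.8 kcal/mol. As enthalpy, the step has a 35.0 kcal/mol barrier above the reactant at its lowest located minimum, in enthalpy at ωB97M-V/def2-TZVP//B3LYP-D3(BJ)/def2-SVP in the gas phase. At B3LYP-D3(BJ)/def2-SVP in the gas phase, enthalpy in place of electronic energy lowers the barrier, counted from the reactant at its lowest located minimum, by 2.0 kcal/mol.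

The free energy of activation is the difference in Gibbs free energy between the saddle point and the reactant, the quantity that enters the rate constant of a step. With harmonic vibrations, the computed value is a 36.1 kcal/mol barrier above the reactant at its lowest located minimum, in free energy (harmonic, 1 atm) at ωB97M-V/def2-TZVP//B3LYP-D3(BJ)/def2-SVP in the gas phase. At B3LYP-D3(BJ)/def2-SVP in the gas phase, free energy (harmonic, 1 atm) in place of electronic energy moves the barrier, counted from the reactant at its lowest located minimum, by 0.9 kcal/mol, which counts as about the same. The low modes are the next setting, and their treatment gives a 35.9 kcal/mol barrier above the reactant at its lowest located minimum, in free energy (low modes after Grimme, 1 atm) at ωB97M-V/def2-TZVP//B3LYP-D3(BJ)/def2-SVP in the gas phase. At B3LYP-D3(BJ)/def2-SVP in the gas phase, free energy (low modes after Grimme, 1 atm) in place of electronic energy lowers the barrier, counted from the reactant at its lowest located minimum, by 1.1 kcal/mol. The standard state comes last among the kinds of energy. The harmonic treatment there gives a 36.1 kcal/mol barrier above the reactant at its lowest located minimum, in free energy (harmonic, 1 M) at ωB97M-V/def2-TZVP//B3LYP-D3(BJ)/def2-SVP in the gas phase. The low-mode treatment gives a 35.9 kcal/mol barrier above the reactant at its lowest located minimum, in free energy (low modes after Grimme, 1 M) at ωB97M-V/def2-TZVP//B3LYP-D3(BJ)/def2-SVP in the gas phase.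

The level of theory is the other setting that varies here, with the structures held fixed. One set of structures, the saddle point and the minima on both sides as optimised at B3LYP-D3(BJ)/def2-SVP, gives a barrier in electronic energy above the reactant at its lowest located minimum in the gas phase of 29.9 kcal/mol at B3LYP-D3(BJ)/def2-SVP, 32.6 kcal/mol at B3LYP/6-31G(d), 37.5 kcal/mol at M06-2X/6-311+G(d,p), 39.4 kcal/mol at M06-2X/6-31G(d) and 37.0 kcal/mol at ωB97M-V/def2-TZVP. Each shift is counted against the level of the geometries. In electronic energy in the gas phase, the change from B3LYP-D3(BJ)/def2-SVP to B3LYP/6-31G(d)//B3LYP-D3(BJ)/def2-SVP raises the barrier, counted from the reactant at its lowest located minimum, by 2.7 kcal/mol. In the same way, in electronic energy in the gas phase, the change from B3LYP-D3(BJ)/def2-SVP to M06-2X/6-311+G(d,p)//B3LYP-D3(BJ)/def2-SVP raises the barrier, counted from the reactant at its lowest located minimum, by 7.6 kcal/mol. Likewise, in electronic energy in the gas phase, the change from B3LYP-D3(BJ)/def2-SVP to M06-2X/6-31G(d)//B3LYP-D3(BJ)/def2-SVP raises the barrier, counted from the reactant at its lowest located minimum, by 9.5 kcal/mol.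

The step ends in `[CH2:8]=[C:4]([CH2:5][S:9][C:3](=[O:2])OC)OC(C)C`, in which the sulfur is bonded to C5 and C3 carries the doubly bonded oxygen. The step has a reaction energy between the minima at the two ends of the path, in electronic energy at B3LYP-D3(BJ)/def2-SVP in the gas phase that comes to -10.3 kcal/mol. It also has a reaction energy between the minima at the two ends of the path, in electronic energy at ωB97M-V/def2-TZVP//B3LYP-D3(BJ)/def2-SVP in the gas phase that comes to -11.7 kcal/mol.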